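Which bonds have to be made and broken in `CCc1cc[c:8](-[c:9]2[n:1][o:7][c:2](=O)[o:3]2)cc1>>CCc1cc[c:8]([N:1]=[C:9]=[O:3])cc1.O=[C:2]=[O:7]`, and what becomes of its barrier between two kinds of calculation?

As drawn, from left to right, this step is a loss of carbon dioxide from a dioxazolone to an isocyanate (the Lossen type).

Let us take it bond by bond. One bond has to be made, C8-N1, and three have to be broken: C8-C9, N1-O7 and C2-O3. Now to the molecules behind those labels. The reactant, `CCc1cc[c:8](-[c:9]2[n:1][o:7][c:2](=O)[o:3]2)cc1`, holds a five-membered ring of C9, N1, O7, C2 and O3. In that ring, C9 stands between N1 and O3, N1 is bonded to O7, and both O7 and O3 are bonded to C2, which also carries a carbonyl oxygen outside the ring. Beyond the ring, C9 bears a benzene ring through C8, and an ethyl group sits on the ring carbon para to C8. None of the changing bonds touches that ethyl group. Breaking N1-O7 and C2-O3 opens the five-membered ring at two places and divides it into two fragments: one holds N1, C9 and O3, the other C2, O7 and the carbonyl oxygen. Two molecules come out of the step. In `CCc1cc[c:8]([N:1]=[C:9]=[O:3])cc1`, the new C8-N1 bond leaves C8 bearing N1 where it bore C9, C9 bears just N1 and O3, and C9-O3 rises to a double bond. In `O=[C:2]=[O:7]`, O7-C2 rises to a double bond, and C2 bears O7 and the carbonyl oxygen.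

Gas phase, electronic energies, barriers from the reactant at its lowest located minimum; the geometries come from B3LYP-D3(BJ)/def2-SVP.

The barrier of this step: 49.7 kcal/mol at M06-2X/def2-TZVP; 45.0 kcal/mol at ωB97M-V/def2-TZVP; the move, -4.7 kcal/mol.

For that change the class's median is -4.2 kcal/mol over 132 steps computed alike; eight of ten lie between -4.8 kcal/mol and -3.6 kcal/mol; this step lies inside that span.

For a next step of this class computed alike: add the class's median to the barrier at M06-2X/def2-TZVP and allow for 0.6 kcal/mol: so near the sum came to the barrier at ωB97M-V/def2-TZVP in eight of ten or more of these steps.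

For this step the sum is 45.5 kcal/mol and the barrier at ωB97M-V/def2-TZVP 45.0 kcal/mol: 0.5 kcal/mol apart, within the allowance.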